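`Cl[C:7]#[N+:5][O-:6].O=C(Oc1ccccc1)[CH:8]=[CH2:2]`

Start with the ring of five reacting atoms at the saddle point, C7, N5, O6, C2 and C8, and keep it in view as you read the reaction as drawn: `Cl[C:7]#[N+:5][O-:6].O=C(Oc1ccccc1)[CH:8]=[CH2:2]>>O=C(Oc1ccccc1)[C@H:8]1[C:7](Cl)=[N:5][O:6][CH2:2]1`. What are the two molecules? On one side stands `[O-:6][N+:5]#[C:7]Cl`, a nitrile oxide: C7 carries a chlorine atom and a triple bond to N5, and N5 carries O6. The formal charges are plus on N5 and minus on O6. On the other side stands `[CH2:2]=[CH:8]C(=O)Oc1ccccc1`, phenyl acrylate: C8 and C2 share a double bond, C2 is the methylene end, and C8 carries the ester group.

Now look at the ends. C7 and O6 are the two ends of a chain of three atoms, and C8 and C2 are the two ends of a double bond. Which end meets which? The product as drawn tells you: C7-C8 forms and O6-C2 forms, so O6 is bonded to the methylene carbon and the ester group stands on the carbon next to C7.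

What happens to the bonds already there? C7-N5 drops to a double bond, and C7 keeps its chlorine atom. C8-C2 drops to a single bond. Both formal charges are gone from the product as drawn. Count the atoms: nothing leaves, so every atom of both molecules is in the product, and the five labelled atoms make up its ring. C8 now bears four different groups: a hydrogen atom, the ester group, C7 and C2. The product is drawn with one configuration at that carbon. Both new bonds belong to the same step, and at its saddle point the calculation has the ester's carbonyl group s-cis to the reacting C8-C2 double bond.

Each number in a solvent rests on single points at the gas-phase geometries, in electronic energy at B3LYP-D3(BJ)/def2-SVP, and is set against the gas phase; the barrier is counted from the complex of the two partners; up to 0.5 kcal/mol counts as about the same. The calculation gives this step a barrier of 9.8 kcal/mol in the gas phase. The conductor-like model lowers the barrier by 0.6 kcal/mol in acetonitrile and lowers it by 0.3 kcal/mol in toluene: the second counts as about the same as in the gas phase. SMD lowers the barrier by 1.5 kcal/mol in acetonitrile and lowers it by 0.9 kcal/mol in toluene. For acetonitrile SMD leaves the barrier 0.9 kcal/mol below the conductor-like model's, the larger of the two gaps between the models. Charges are IAO charges. The labelled atoms are C7, N5 and O6 of the nitrile oxide and C8 and C2 of the ester's double bond, and at them C7-C8 and O6-C2 form, C7-N5 drops to a double bond and C8-C2 drops to a single bond. The labelled atoms bear 0.22 e less charge, whatever its sign, at the transition state than at the reactant end of the path. Of every 100 steps computed alike whose labelled atoms bear over 0.10 e less charge, signs aside, at the transition state, acetonitrile in the conductor-like model lowers the barrier in 31, leaves it about the same in 35 and raises it in 34: this step is one of the 31 with the lower barrier; in SMD acetonitrile lowers this step's barrier.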